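Read from the structures, `CC(C)[N:5]=[N+:8]=[N-:4].Fc1cc(F)cc(C[C:6]#[CH:1])c1>>CC(C)[n:5]1[n:8][n:4][cH:1][c:6]1Cc1cc(F)cc(F)c1` puts an isopropyl group on N5 of the azide and a difluorobenzyl group, joined through its methylene, on C6 of the alkyne. C1 carries a hydrogen and N4 carries no substituent. The two bonds that form are N5-C6 and N4-C1. The product is a five-membered ring of three nitrogens and two carbons. N5 and C6 are neighbours in that ring, so the isopropyl group and the benzyl group stand side by side.

As drawn, from left to right, this step is a 1,3-dipolar cycloaddition of an azide to an alkyne.

The forecaster reasoned that neither partner carries a strong polarization to steer the addition. The forecaster thought the fluorines too remote to matter, and it reasoned that the methylene insulates the triple bond from the ring. The forecaster concluded that the addition is essentially unactivated. Placing the two groups side by side should cost a little against the other orientation, and that cost should push the barrier slightly upward. The forecaster reasoned that turning two pi bonds into two sigma bonds and an aromatic ring would release a great deal of energy, and it thought the side-by-side isomer would give up slightly less than the other one.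

Energies are given in electronic energy at ωB97M-V/def2-TZVP//B3LYP-D3(BJ)/def2-SVP in the gas phase and a barrier is counted from the separated molecules, unless something else is named. The calculation gives a barrier of 17.7 kcal/mol in electronic energy above the separated molecules at ωB97M-V/def2-TZVP//B3LYP-D3(BJ)/def2-SVP in the gas phase. The blind forecast of 27.0 kcal/mol for the barrier in electronic energy above the separated molecules at ωB97M-V/def2-TZVP//B3LYP-D3(BJ)/def2-SVP in the gas phase was 9.3 kcal/mol too high.

The same saddle point can be quoted in other kinds of energy. With vibrations at their zero point, the step has a barrier of 18.6 kcal/mol in electronic energy with zero-point energy above the separated molecules at ωB97M-V/def2-TZVP//B3LYP-D3(BJ)/def2-SVP in the gas phase. Enthalpy comes next, with a barrier of 18.2 kcal/mol in enthalpy above the separated molecules at ωB97M-V/def2-TZVP//B3LYP-D3(BJ)/def2-SVP in the gas phase. The harmonic treatment of free energy yields a barrier of 31.8 kcal/mol in free energy (harmonic, 1 atm) above the separated molecules at ωB97M-V/def2-TZVP//B3LYP-D3(BJ)/def2-SVP in the gas phase. Treating the low modes after Grimme yields a barrier of 32.8 kcal/mol in free energy (low modes after Grimme, 1 atm) above the separated molecules at ωB97M-V/def2-TZVP//B3LYP-D3(BJ)/def2-SVP in the gas phase.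

The standard state of a free energy names the reference condition of a species, for a dissolved molecule a fixed molar concentration in place of a fixed gas pressure. On that footing the harmonic treatment stands at a barrier of 29.9 kcal/mol in free energy (harmonic, 1 M) above the separated molecules at ωB97M-V/def2-TZVP//B3LYP-D3(BJ)/def2-SVP in the gas phase. The Grimme treatment stands at a barrier of 30.9 kcal/mol in free energy (low modes after Grimme, 1 M) above the separated molecules at ωB97M-V/def2-TZVP//B3LYP-D3(BJ)/def2-SVP in the gas phase.

The count also needs a starting point, and the two partners can be taken as a complex. From that zero the step shows a barrier of 23.8 kcal/mol in electronic energy above the complex of the two partners at ωB97M-V/def2-TZVP//B3LYP-D3(BJ)/def2-SVP in the gas phase. The free energy from the same zero is a barrier of 26.4 kcal/mol in free energy (harmonic, 1 M) above the complex of the two partners at ωB97M-V/def2-TZVP//B3LYP-D3(BJ)/def2-SVP in the gas phase. Counted from the complex of the two partners the barrier in electronic energy at B3LYP-D3(BJ)/def2-SVP in the gas phase is 8.0 kcal/mol higher than counted from the separated molecules. One caution: in a basis of this size each partner borrows the other's basis functions once the two are close, which lowers the complex and the transition state by a few kcal/mol against the separated molecules (basis-set superposition).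

The path ends at the five-membered ring. The step has a reaction energy that comes to -76.3 kcal/mol in electronic energy between the separate, relaxed molecules of the two sides at ωB97M-V/def2-TZVP//B3LYP-D3(BJ)/def2-SVP in the gas phase. The blind forecast of -62.0 kcal/mol for the reaction energy in electronic energy between the separate, relaxed molecules of the two sides at ωB97M-V/def2-TZVP//B3LYP-D3(BJ)/def2-SVP in the gas phase was 14.3 kcal/mol too high. The path has a reaction energy that comes to -70.2 kcal/mol in electronic energy between the minima at the two ends of the path at ωB97M-V/def2-TZVP//B3LYP-D3(BJ)/def2-SVP in the gas phase.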